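The bonds that have to be broken and made are named on the labelled atoms of the reaction `CC(=O)N(C)[C@@H:2]1[CH2:5][C@H:6]2[CH:7]=[CH:1][C@@H:3]1[CH:4]=[CH:10]2>>CC(=O)N(C)[CH:2]=[CH2:5].[cH:6]1[cH:7][cH:1][cH:3][cH:4][cH:10]1`. The step drawn here, read from left to right, is a retro-Diels-Alder loss of an alkene from a bicyclooctadiene to an arene. The reactant `CC(=O)N(C)[C@@H:2]1[CH2:5][C@H:6]2[CH:7]=[CH:1][C@@H:3]1[CH:4]=[CH:10]2` has a bicyclic skeleton of eight ring carbons and carries one amide substituent. C3 and C6 are its bridgeheads, each bearing one hydrogen, and three bridges of two carbons run between them. Two bridges are unsaturated: one holds the double bond between C1 and C7, with C1 on C3 and C7 on C6; the other holds the double bond between C4 and C10, with C4 on C3 and C10 on C6. The third bridge is saturated, with C2 on C3 and C5 on C6. C5 is a methylene carbon. C2 bears one hydrogen and the amide nitrogen, and that nitrogen also bears a methyl group and an acetyl group. No bond of the amide group stands among those that change. Two bonds break, C6-C5 and C3-C2, and these are the two links between the saturated bridge and the bridgeheads. No bond forms between atoms that are unbonded in the reactant. C2-C5 rises to a double bond, which gives the alkene `[CH2:5]=[CH:2]N(C)C(C)=O`, with a methylene end at C5 and the amide nitrogen on C2. The six carbons C6, C7, C1, C3, C4 and C10 make up the ring of `c1ccccc1`, in which each carbon bears one hydrogen. Geometries from B3LYP-D3(BJ)/def2-SVP; on them electronic energies in the gas phase, barriers from the reactant at its lowest located minimum. +3.7 kcal/mol: by so much this step's barrier moves from M06-2X/def2-TZVP, 29.2 kcal/mol, to ωB97M-V/def2-TZVP, 32.9 kcal/mol. Eight of ten of the 112 steps of its class computed alike show a move between +2.9 kcal/mol and +3.5 kcal/mol, with a median of +3.2 kcal/mol: this step lies over the upper end of that span. In eight of ten or more of these steps the class's median, added to the barrier at M06-2X/def2-TZVP, gave the barrier at ωB97M-V/def2-TZVP to within 0.3 kcal/mol: on a next step of the class computed alike allow for that much. This step's own sum, 32.4 kcal/mol, misses its barrier at ωB97M-V/def2-TZVP by 0.5 kcal/mol: more than the allowance; with nothing added the two barriers lie 3.7 kcal/mol apart; this step is itself among the 112 steps counted.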